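`OC[CH2:4]/[CH:10]=[CH:5]\[CH:3]=[CH:9]/[CH:6]=[CH2:7]`

Reading this as a synthetic chemist, I look at what hangs on the two ends of the chain. The hydroxymethyl group sits on C4, and C4 also carries H4, one of its two hydrogens. Next to C4 stands C10, the start of three double bonds in a row, C10-C5, C3-C9 and C6-C7, with C7 as the methylene end. The step as drawn is `OC[CH2:4]/[CH:10]=[CH:5]\[CH:3]=[CH:9]/[CH:6]=[CH2:7]>>OC\[CH:4]=[CH:10]/[CH:5]=[CH:3]\[CH:9]=[CH:6]/[CH3:7]`.

As drawn, from left to right, this step is a [1,7]-sigmatropic hydrogen shift.

H4 moves from C4 to C7: the H4-C7 bond forms and the H4-C4 bond breaks. C4-C10, C5-C3 and C9-C6 each rise to a double bond. C10-C5, C3-C9 and C6-C7 each drop to a single bond. The saddle point and the minima on both sides were optimised at B3LYP-D3(BJ)/def2-SVP, and every other level here is a single point on those geometries. How high is the barrier to this hydrogen move, and how far does that number differ from one level to the next?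

Unless something else is named, an energy here is an electronic energy at B3LYP-D3(BJ)/def2-SVP in the gas phase, and a barrier is counted from the reactant at its lowest located minimum. Take the shifts before the barriers themselves, and begin with one level that keeps the functional of the geometry's own level and changes the basis set. There, going from B3LYP-D3(BJ)/def2-SVP to B3LYP-D3(BJ)/6-31G(d)//B3LYP-D3(BJ)/def2-SVP, in electronic energy in the gas phase, raises the barrier, counted from the reactant at its lowest located minimum, by 1.4 kcal/mol. Next come three levels that differ from the geometry's own in both functional and basis set. For the first of these, going from B3LYP-D3(BJ)/def2-SVP to M06-2X/def2-TZVP//B3LYP-D3(BJ)/def2-SVP, in electronic energy in the gas phase, raises the barrier, counted from the reactant at its lowest located minimum, by 5.1 kcal/mol. For the second, going from B3LYP-D3(BJ)/def2-SVP to PBE0-D3(BJ)/def2-TZVP//B3LYP-D3(BJ)/def2-SVP, in electronic energy in the gas phase, moves the barrier, counted from the reactant at its lowest located minimum, by 0.1 kcal/mol, which counts as about the same. For the third, going from B3LYP-D3(BJ)/def2-SVP to ωB97M-V/def2-TZVP//B3LYP-D3(BJ)/def2-SVP, in electronic energy in the gas phase, raises the barrier, counted from the reactant at its lowest located minimum, by 6.2 kcal/mol. One level remains, which keeps the basis set and changes the functional. Here, going from B3LYP-D3(BJ)/def2-SVP to ωB97X-D/def2-SVP//B3LYP-D3(BJ)/def2-SVP, in electronic energy in the gas phase, raises the barrier, counted from the reactant at its lowest located minimum, by 2.0 kcal/mol.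

What, then, are the barriers themselves? In the same order of levels, the barrier in electronic energy above the reactant at its lowest located minimum in the gas phase, always with the saddle point and the minima on both sides as optimised at B3LYP-D3(BJ)/def2-SVP, comes to 23.0 kcal/mol at B3LYP-D3(BJ)/def2-SVP, 24.4 kcal/mol at B3LYP-D3(BJ)/6-31G(d), 28.1 kcal/mol at M06-2X/def2-TZVP, 22.9 kcal/mol at PBE0-D3(BJ)/def2-TZVP, 29.2 kcal/mol at ωB97M-V/def2-TZVP and 25.1 kcal/mol at ωB97X-D/def2-SVP.

And how do the two drawn sides stand to each other in energy? The calculation has a 0.4 kcal/mol reaction energy in electronic energy between the separate, relaxed molecules of the two sides at B3LYP-D3(BJ)/def2-SVP in the gas phase. Then comes a 0.7 kcal/mol reaction energy in electronic energy between the separate, relaxed molecules of the two sides at B3LYP-D3(BJ)/6-31G(d)//B3LYP-D3(BJ)/def2-SVP in the gas phase. Next stands a 2.2 kcal/mol reaction energy in electronic energy between the separate, relaxed molecules of the two sides at M06-2X/def2-TZVP//B3LYP-D3(BJ)/def2-SVP in the gas phase. After that comes a 1.2 kcal/mol reaction energy in electronic energy between the separate, relaxed molecules of the two sides at PBE0-D3(BJ)/def2-TZVP//B3LYP-D3(BJ)/def2-SVP in the gas phase. Then there is a 2.0 kcal/mol reaction energy in electronic energy between the separate, relaxed molecules of the two sides at ωB97M-V/def2-TZVP//B3LYP-D3(BJ)/def2-SVP in the gas phase. The list closes with a 0.7 kcal/mol reaction energy in electronic energy between the separate, relaxed molecules of the two sides at ωB97X-D/def2-SVP//B3LYP-D3(BJ)/def2-SVP in the gas phase.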